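`CCCc1cc[c:3]([O:5][C:1](SC)=[S:6])cc1`

We begin with the bonds to be made and broken: C3-S6 has to form and C3-O5 has to break in `CCCc1cc[c:3]([O:5][C:1](SC)=[S:6])cc1>>CCCc1cc[c:3]([S:6][C:1](SC)=[O:5])cc1`.

As drawn, from left to right, this step is a 1,3 shift of an aryl group from oxygen to sulfur in O-aryl thiono compounds.

Let us stand at the board and read each side slowly, atom by atom. C3 is a carbon of the benzene ring, and the propyl chain stands para to it. On the left, C3 carries O5, O5 is joined to C1, and C1 carries S6 through a double bond and also the sulfur of a methylthio group. On the right, C3 carries S6, S6 is joined to C1, and C1 carries O5 through a double bond, with the methylthio group in its old place. So C1-S6 drops to a single bond and O5-C1 rises to a double bond. C3 has three neighbours on each side: two ring carbons and one further atom, O5 on the left and S6 on the right. Around C1 the neighbours are the same three atoms on both sides: O5, S6 and the sulfur of the methylthio group. O5 has two bonded neighbours on the left and one on the right, and S6 has the reverse. The ring and the chain stay as they are in the drawing. We keep the four atoms C3, O5, C1 and S6 in view from here on.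

Before we walk along the path we settle our terms: here the level is B3LYP-D3(BJ)/def2-SVP in the gas phase, energies are told in electronic energy and a barrier is measured from the minimum at the reactant end of the path, save where something else is named. The charges are IAO charges and the bond orders are of Wiberg's kind, in the IAO basis.

We walk from the reactant end, `CCCc1ccc(OC(=S)SC)cc1`, toward the product end, `CCCc1ccc(SC(=O)SC)cc1`. The path runs in one stage.

Where does the transition state lie? The transition state lies at 47% of the stretch of the path in which the bonds change.

How high is the barrier? The calculation arrives at a barrier that comes to 41.1 kcal/mol in electronic energy above the minimum at the reactant end of the path at B3LYP-D3(BJ)/def2-SVP in the gas phase. Beside it stands a barrier that comes to 42.7 kcal/mol in electronic energy above the minimum at the reactant end of the path at ωB97M-V/def2-TZVP//B3LYP-D3(BJ)/def2-SVP in the gas phase.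

At C3 the two bonds to look at are C3-S6 and C3-O5: once 47% of the stretch of the path in which the bonds change lies behind, the electronic energy at B3LYP-D3(BJ)/def2-SVP in the gas phase has come to 41.1 kcal/mol above the minimum at the reactant end of the path; C3-S6 measures 2.33 Å (bond order 0.51), C3-O5 measures 1.88 Å (0.41).

Taking the pair as a whole, is this transition state early, central or late? At the transition state the two forming and breaking bonds stand, on average, at 53% of their change in bond order; under 40% counts as early and over 60% as late, so it is central; the per cent of the stretch measures something else, the place on the way.

Then we stay with C3 and read C3-S6 and C3-O5 again: once 73% of the stretch of the path in which the bonds change lies behind, the electronic energy at B3LYP-D3(BJ)/def2-SVP in the gas phase has come to 31.0 kcal/mol above the minimum at the reactant end of the path; C3-S6 measures 2.16 Å (bond order 0.82), C3-O5 measures 2.11 Å (0.12).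

At 73% of that stretch the path is not yet at its end: the energy there lies 44.3 kcal/mol above the minimum at the product end of the path. For the step as a whole we find a reaction energy of -13.3 kcal/mol in electronic energy between the minima at the two ends of the path at B3LYP-D3(BJ)/def2-SVP in the gas phase.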